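`C[C@@H](Sc1ccc(N)cc1)[C:6](c1ccccc1)=[O:5].[IrH+:7]1<-2<-3<-4<-5(<-[cH-]6[cH]2[cH]3[cH]4[cH]56)<-[NH2:4]CC[N:3]1S(=O)(=O)C`

Next to the metal we have the groups that matter on this board: a hydride H7 on Ir7 and an amine nitrogen N4 carrying H4, with a ketone alongside, its carbonyl made of C6 and O5: `C[C@@H](Sc1ccc(N)cc1)[C:6](c1ccccc1)=[O:5].[IrH+:7]1<-2<-3<-4<-5(<-[cH-]6[cH]2[cH]3[cH]4[cH]56)<-[NH2:4]CC[N:3]1S(=O)(=O)C>>C[C@@H](Sc1ccc(N)cc1)[C@@H:6](c1ccccc1)[OH:5].[Ir+:7]1<-2<-3<-4<-5(<-[cH]6[cH-]2[cH]3[cH]4[cH]56)[NH:4]CC[N:3]1S(C)(=O)=O`. Arrows in the drawing mark ligand atoms that lend electrons to the metal, and arrows from neighbouring carbons stand for one side-on hold. At the start Ir7 bears cyclopentadienyl and a mesylated ethylenediamine. The charges drawn on the metal and on its ring cancel, and the complex is neutral. The ketone carries a phenyl ring on C6 and, on the neighbouring carbon, a methyl group and a sulfur-linked aminophenyl group. The two molecules form a single complex at the start and at the end. The drawing shows a transfer of two hydrogens, one from iridium and one from nitrogen, to a carbonyl group. By the drawing, C6-H7 and O5-H4 form while Ir7-H7 and N4-H4 break. On the board we sketch the ring the moving hydrogens close: Ir7, H7, C6, O5, H4 and N4. Behind structures and energies stands a neural network potential, OrbMol v2. In the arrangement computed, the aromatic ring on C6 faces the ring ligand of Ir7.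

The forecaster was given the drawing, the kind of step, the method and a note on the starting form, but no number. The forecaster pictured a concerted outer-sphere delivery through a six-membered ring, with the hydride leading, the proton following late and C6 pyramidalising as charge built on O5. It judged that the bare ring and the mesyl group on N3 both held the hydride back, yet made the proton on N4 more acidic and stabilised the electron-poor amido product; this last premise is probably mistaken, as weaker donation to the metal normally destabilises such a complex. It expected a weak attractive contact between the aromatic ring and the ring ligand to help the saddle point a little, and it set against this the conjugation that the ketone gave up on reduction. It reasoned that the sulfur substituent beside C6 made that carbon somewhat more electrophilic, with its bulk taking back part of the gain. It counted on a prearranged hydrogen bond from N4 to O5 in the starting minimum and judged the barrier moderate. It weighed the new carbon-hydrogen and oxygen-hydrogen bonds against the lost metal-hydride bond, conjugation and contact, and expected a mildly uphill step, softened by nitrogen-to-metal donation in the amido fragment. It expected a saddle point with the new carbon-hydrogen bond still long and the metal-hydride bond only a little stretched.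

Now we turn to the calculation. What do we find at the top of the path? At the transition state the hydride lies nearer to carbon than to the metal but still bridges both, and the proton is on the move. At the saddle point C6-H7 is 1.25 Å, after the step 1.10 Å. On C6-H7 in the transition state the forecaster offered 1.60 Å, which is 0.35 Å too long. Ir7-H7 is 1.59 Å before the step and 1.86 Å at the saddle. The guess for Ir7-H7 at the saddle point, 1.70 Å, came out 0.16 Å too short. What about H4, on its way across? N4-H4 goes from 1.02 Å before the step to 1.23 Å in the transition state. After the step O5-H4 comes to 0.97 Å. No length is given for O5-H4 at the saddle point, where the method is less sure. At the transition state the angle N4-H4-O5 comes to 165°. What happens to the carbonyl? At the saddle point O5-C6 is 1.32 Å; it is 1.22 Å before the step and 1.42 Å after the step. And how does the metal hold its nitrogens? Ir7-N4 moves from 2.14 Å before the step to 2.08 Å at the transition state and to 1.93 Å after the step. Ir7-N3 comes to 2.08 Å in the transition structure, against 2.12 Å before the step and 2.03 Å after the step.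

Now we write the energies on the board. OrbMol v2 was fitted to ωB97M-V/def2-TZVPD, and a small network taught at that level on similar steps corrected its electronic energies. Zero-point energy is missing from the electronic energies, and a hydrogen moves in this step. Values are gas-phase electronic energy, counted from the first minimum. We read an activation barrier of 22.3 kcal/mol for this step. Only one starting arrangement and conformer of the partners was followed. How does the forecast fare on that figure? For the barrier the forecast was 11.0 kcal/mol, 11.3 kcal/mol too low. Where does the step end? The second minimum sits 7.2 kcal/mol above the first. The guess for the end minus the start, 4.0 kcal/mol, proved 3.2 kcal/mol too low.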